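Begin at the reactant end of the path, before any bond has started to change. What lies in front of you? The whole step, with its reacting atoms labelled, is `[BH3-:8][NH3+:6].C[C:2](C)=[N:1]c1ccc(C#N)cc1>>[BH2:8][NH2:6].C[CH:2](C)[NH:1]c1ccc(C#N)cc1`. As drawn, from left to right, this step is a transfer of two hydrogens from an amine borane to an imine.

Take the left-hand partner. It is the amine borane, one boron and one nitrogen joined by B8-N6, drawn with a formal negative charge on B8 and a formal positive charge on N6. Three hydrogens sit on each of these atoms. Two of the six move, and those are the two you must watch: H8 on B8 and H6 on N6.

Now the right-hand partner, the imine. Its double bond is C2-N1. What sits on those two atoms? C2 carries two methyl groups, and those are its only substituents. N1 carries a benzene ring, and on the ring carbon para to N1 stands a cyano group. As drawn, neither C2 nor N1 holds a hydrogen.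

Which bonds must change? Follow H8: B8-H8 breaks and H8-C2 forms. Follow H6: H6-N6 breaks and H6-N1 forms. That makes two bonds that form and two that break, all four in this one step. With a hydrogen added at each end, C2-N1 drops to a single bond.

And the link between boron and nitrogen? B8-N6 stands as a single line on both sides of the arrow, while the formal charges on B8 and N6 are gone on the right.

Where do you arrive at the product end? At two molecules again. On one side stands the boron-nitrogen fragment, with two hydrogens left on B8 and two on N6. On the other stands the amine, in which C2 carries the former H8 beside its two methyl groups, and N1 carries the former H6 beside the benzene ring with its cyano group. The four bonds to keep your eye on along the path are H6-N1, H8-C2, H6-N6 and B8-H8.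

A bond's progress is the share made of its change in Wiberg bond order from end to end of the path; the energies, electronic, in the gas phase, at B3LYP-D3(BJ)/def2-SVP, count from the complex of the two partners. The step has a barrier of 19.6 kcal/mol and a reaction energy of -22.0 kcal/mol. The saddle point has H6-N1 at 1.37 Å (bond order 0.38), H8-C2 at 1.50 Å (bond order 0.34), H6-N6 at 1.22 Å (bond order 0.53) and B8-H8 at 1.34 Å (bond order 0.58). The 36 steps of its class, computed alike, have a median of 38% for how far the four forming and breaking bonds have come at the saddle point, and eight of ten lie between 36% and 41%; here it is 37% on the mean: this step lies at the lower edge of that span, within a point of its end. These steps split at their median reaction energy, -19.1 kcal/mol: the more downhill half has its saddle points at a median of 38%, the other half at 38%: within a point of each other: in this class the two halves do not part; this step is of the more downhill half. Its class beside two others computed alike, in the order of their median reaction energies; each gives that median and the median of how far the bonds have come at the saddle points: a 1,3-dipolar cycloaddition of an azide to an alkyne, 145 steps: -66.6 kcal/mol, 22%; this step's class, 36 steps: -19.1 kcal/mol, 38%; a 1,3-dipolar cycloaddition of nitrous oxide to an alkene, 71 steps: +0.9 kcal/mol, 42%. A next step of this step's class has 3 points to allow for around the class's median: eight of ten or more of its steps keep within that. At the more reliable ωB97M-V/def2-TZVP the median reaction energy for the 1,3-dipolar cycloaddition of nitrous oxide to an alkene would be about -5 kcal/mol in place of +0.9 kcal/mol, so over half of the steps counted for it are downhill, not uphill.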